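Which bonds have to be made and which broken in `COC(=O)[c:6]1c(=O)o[cH:9][cH:2][cH:3]1.CCS[CH:7]=[CH2:1]>>CCS[C@@H:7]1[C@@:6]2(C(=O)OC)C(=O)O[C@H:9]([CH:2]=[CH:3]2)[CH2:1]1`? You make two, C6-C7 and C9-C1, and no bond breaks outright. As drawn, from left to right, this step is a Diels-Alder reaction of a 2-pyrone with an alkene.

Start with the pyrone, `COC(=O)[c:6]1[cH:3][cH:2][cH:9]oc1=O`. What do you see? A six-membered ring of five carbons and one oxygen, with a lactone carbonyl carbon bonded to the ring oxygen on one side and to C6 on the other. The four carbons C6, C3, C2 and C9 form the diene, drawn with double bonds at C6-C3 and C2-C9. What sits at its two ends? C6 carries a methyl ester group and has no hydrogen; C9 carries one hydrogen and is bonded to the ring oxygen.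

Now the alkene, `[CH2:1]=[CH:7]SCC`. Its double bond is C7-C1. C7 carries one hydrogen and an ethylthio group, bonded through sulfur, while C1 is a methylene end.

Which other bonds change as you go across the arrow? C7-C1 drops to a single bond. C6-C3 and C2-C9 each drop to a single bond, and C3-C2 rises to a double bond.

What is new in the product? A new six-membered carbon ring runs through C6, C7, C1, C9, C2 and C3, and the lactone bridges C6 and C9. C6 bears the ester group, the lactone carbonyl carbon, C3 and C7, with no hydrogen. C9 bears the ring oxygen, one hydrogen, C2 and C1.

The two barriers told here count from the separated molecules; in this class two molecules meet at the saddle point; all at B3LYP-D3(BJ)/def2-SVP, geometries and harmonic frequencies too, as ideal gases at 298.15 K and 1 atm each. The Gibbs free energy of activation is the electronic barrier plus the changes in zero-point energy and thermal enthalpy, plus the entropy term, which is minus the temperature times the change in entropy. This step's barrier is 7.6 kcal/mol in electronic energy and 23.6 kcal/mol in free energy: a correction of +16.0 kcal/mol. The entropy term alone comes to +14.9 kcal/mol: at the saddle point two molecules move as one unit, and free motion has turned into vibration. In the 180 steps counted for this class the median correction is +15.5 kcal/mol, four in five from +14.8 kcal/mol to +16.3 kcal/mol; this step's correction lies inside that range. For a further step of the class: its electronic barrier plus 15.5 kcal/mol, margin 0.8 kcal/mol: enough in at least four of five counted steps. Here: 23.1 kcal/mol by the sum, 23.6 kcal/mol by the calculation: 0.5 kcal/mol apart, inside the margin. On the same geometries the more reliable ωB97M-V/def2-TZVP gives this step an electronic barrier of 14.7 kcal/mol.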